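A: Look at the groups in `CO[B:9](OC)[C@H:2]1[CH:5]=[CH:8][CH:3]=[C:4]1C(F)F>>CO[B:9](OC)[C@@:4]1(C(F)F)[CH:2]=[CH:5][CH:8]=[CH:3]1`. On the left, C2 carries a hydrogen and the boron B9, and B9 bears two methoxy groups. C4, the ring neighbour of C2, carries the difluoromethyl group.

B: And on the right?

A: B9 and the difluoromethyl group share C4. B9-C4 forms and B9-C2 breaks. C2-C5 rises to a double bond, C3-C8 rises to a double bond, C4-C3 drops to a single bond and C8-C5 drops to a single bond. The step drawn here, read from left to right, is a [1,5]-sigmatropic shift of a boryl group around a cyclopentadiene ring.

B: What would one expect from the structures alone?

A: The forecaster reasoned that the empty p orbital on boron should make the shift easy. It pictured boron bridged over the C2-C4 edge and bonded to both carbons at once. Both bonds should then change together. The path should pass through one transition state and no intermediate.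

B: And the substituents?

A: The forecaster expected the methoxy groups to donate lone-pair density into that orbital and raise the barrier. It argued that a quaternary C4 should make the product less stable than the reactant. That should push the transition state toward the product side. The forecaster judged that shift small in a bridged geometry, and it concluded that the transition state would be central. It reasoned that the barrier would combine the ease of the shift with the damping by the methoxy groups and the quaternary C4.

B: Now the path. Which bonds do we watch?

A: For the energies, unless the sentence names something else, read every energy as electronic energy at B3LYP-D3(BJ)/def2-SVP in the gas phase and every barrier as measured from the minimum at the reactant end of the path. The bond orders are of Wiberg's kind, in the IAO basis and the charges are IAO charges. Watch B9-C4 and B9-C2: at 26% of the stretch of the path in which the bonds change, the electronic energy at B3LYP-D3(BJ)/def2-SVP in the gas phase is 13.2 kcal/mol above the minimum at the reactant end of the path, with B9-C4 at 2.12 Å (bond order 0.16), B9-C2 at 1.66 Å (0.76).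

B: Where does the transition state lie?

A: The transition state comes at 45% of the stretch of the path in which the bonds change. The blind forecast that the transition state would be central holds: at the transition state the two forming and breaking bonds stand, on average, at 50% of their change in bond order; under 40% counts as early and over 60% as late, so it is central; the per cent of the stretch measures something else, the place on the way.

B: How high is it?

A: The calculation gives a barrier of 20.3 kcal/mol at ωB97M-V/def2-TZVP//B3LYP-D3(BJ)/def2-SVP in the gas phase, in electronic energy, above the minimum at the reactant end of the path, beside a barrier of 20.3 kcal/mol at B3LYP-D3(BJ)/def2-SVP in the gas phase, in electronic energy, above the minimum at the reactant end of the path. The blind forecast of 17.0 kcal/mol for the barrier in electronic energy above the minimum at the reactant end of the path at B3LYP-D3(BJ)/def2-SVP in the gas phase came out 3.3 kcal/mol too low.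

B: Do the two bonds change together or one after the other?

A: B9-C4 is half changed at 44% of the stretch of the path in which the bonds change, and B9-C2 is half changed at 46% of that stretch. The blind forecast that the two bonds would change together along the path is left without a verdict here.

B: And the shape of the path?

A: The forecast that the path would run in one stage holds: the path has a single stage.

B: What do the two boron bonds look like further on?

A: B9-C4 and B9-C2 once more: at 98% of the stretch of the path in which the bonds change, the electronic energy at B3LYP-D3(BJ)/def2-SVP in the gas phase is 7.8 kcal/mol above the minimum at the reactant end of the path, with B9-C4 at 1.63 Å (bond order 0.81), B9-C2 at 2.38 Å (0.07). The path goes on beyond the point at 98% of that stretch: the energy there is still 3.3 kcal/mol above the minimum at the product end of the path. The step carries a reaction energy of 4.5 kcal/mol at B3LYP-D3(BJ)/def2-SVP in the gas phase, in electronic energy, between the minima at the two ends of the path.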